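Student: Where along the path does the formyl hydrogen of this ester pass its highest point, and how high is that?

Start with what the drawing shows. The reactant `N#CCO[CH:3]=[O:2]` is a formate ester. C3 carries the hydrogen H3, a double bond to O2, and a single bond to the ester oxygen. That ester oxygen is joined to a methylene group, and the methylene group bears a cyano group. The product `N#CC[O+]=[C-:3][OH:2]` keeps this chain as it is. What differs sits on four atoms only. C3-H3 breaks, O2-H3 forms, O2-C3 drops to a single bond, and the bond from C3 to the ester oxygen rises to a double bond. H3, C3 and O2 make up a ring of three atoms while the hydrogen crosses, and C3 ends up without a hydrogen, drawn with a negative formal charge next to a positively charged oxygen.

What would one expect from these structures alone? The forecaster reasoned that a hydrogen bridging C3 and O2 should give up one partner while taking the other, so that neither change could run away from its companion. The forecaster thought the migration would be expensive, since the carbonyl double bond would have to be dismantled and the product would lie high above the ester. It reasoned that the second oxygen on C3 would help the product, and that the cyano group would make the ester oxygen a poorer helper. The forecaster held that such a costly product should lend its likeness to the transition state, with the hydrogen expected to stand close to O2 there. The forecaster pictured a single passage over one saddle, with no intermediate expected on the way.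

Now walk along the path. Two conventions are needed: barriers are counted from the minimum at the reactant end of the path; unless something else is named they are given in electronic energy, in the gas phase, at B3LYP-D3(BJ)/def2-SVP. Also, bond orders are Wiberg bond orders in the IAO basis and charges are IAO charges.

Look at the hydrogen on the way up, and ask how its two distances compare: at 27% of the stretch of the path in which the bonds change the energy at B3LYP-D3(BJ)/def2-SVP is 80.2 kcal/mol, with O2-H3 at 1.26 Å (bond order 0.27), C3-H3 at 1.23 Å (0.58). The next thing to locate is the top of the path, and at this level the transition state comes at 33% of the stretch of the path in which the bonds change. On the placement, the blind forecast that the transition state would be late does not hold: this is an early transition state.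

How high is that top? This level of theory gives a barrier of 80.7 kcal/mol in electronic energy above the minimum at the reactant end of the path at B3LYP-D3(BJ)/def2-SVP in the gas phase, and beside it stands a barrier of 78.6 kcal/mol in electronic energy above the minimum at the reactant end of the path at ωB97M-V/def2-TZVP//B3LYP-D3(BJ)/def2-SVP in the gas phase. On the height, the blind forecast of 72.0 kcal/mol for the barrier in electronic energy above the minimum at the reactant end of the path at B3LYP-D3(BJ)/def2-SVP in the gas phase came out 8.7 kcal/mol too low.

Beyond the top, watch what remains between H3 and the carbon it came from: at 75% of the stretch of the path in which the bonds change the energy at B3LYP-D3(BJ)/def2-SVP is 64.2 kcal/mol, with O2-H3 at 1.01 Å (bond order 0.68), C3-H3 at 1.46 Å (0.13).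

Is there any stop between the two ends? On the form of the path, the blind forecast that the path would run in one stage holds: the path runs in one stage.

That leaves the sequence of the two bonds to H3. The calculation finds that C3-H3 is half changed at 39% of the stretch of the path in which the bonds change, and that O2-H3 is half changed at 44% of that stretch. On the sequence, the blind forecast that the two bonds would change together along the path is left without a verdict here.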